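What does exchanging the dioxolane ring group of `C[n:9]1[n:2][n:4][c:3](CC2OCCO2)[n:7]1` for the propanoyl group of `CCC(=O)Cc1nnn(C)n1` do to the loss of dinitrogen from the tetrazole ring?

Both molecules carry a methyl group on N9 and a methylene group on C3. In the member with the dioxolane ring that methylene group bears the acetal carbon of the ring, and in the propanoyl member it bears a ketone carbonyl carbon. The change thus sits one methylene group away from C3 and touches no atom that gains or loses a bond. In both reactions C3-N4 and N9-N2 break, N2 and N4 depart as dinitrogen, and `C[N-][N+]#CCC1OCCO1` or `CCC(=O)CC#[N+][N-]C` remains.

From the structures one would expect neither group to be conjugated with the ring, with the saturated methylene carbon standing in between. The forecaster reasoned that each group could act only inductively. The forecaster argued that both groups would pull density away from C3 by comparable amounts. The forecaster thought that an oxygen of either group could swing toward N7 and that this effect would balance as well. It expected the carbonyl to take up some of the charge reorganization at C3. The forecaster concluded that the two barriers would lie very close, with the propanoyl one slightly below the other.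

The level is ωB97M-V/def2-TZVP//B3LYP-D3(BJ)/def2-SVP in the gas phase and the energies are given in electronic energy, unless something else is named; a barrier is counted from the reactant at its lowest located minimum. The blind forecast that the two barriers would come out about the same does not hold: the barrier in electronic energy above the reactant at its lowest located minimum at ωB97M-V/def2-TZVP//B3LYP-D3(BJ)/def2-SVP in the gas phase for the propanoyl member, 51.5 kcal/mol, is higher than that for the 1,3-dioxolan-2-yl member, 49.7 kcal/mol. In the calculation, the barrier in electronic energy above the reactant at its lowest located minimum at ωB97M-V/def2-TZVP//B3LYP-D3(BJ)/def2-SVP in the gas phase of the 1,3-dioxolan-2-yl member lies 1.8 kcal/mol below that of the propanoyl member. On the size of that gap, the blind forecast of 0.6 kcal/mol for the gap between the two barriers in electronic energy above the reactant at its lowest located minimum at ωB97M-V/def2-TZVP//B3LYP-D3(BJ)/def2-SVP in the gas phase came out 1.2 kcal/mol too small.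

The transition states come next. Charges are IAO charges and bond orders are Wiberg bond orders in the IAO basis, at B3LYP-D3(BJ)/def2-SVP. The bonds to ask about are C3-N4, at the carbon that carries the methylene group, and N9-N2. The two members are about the same in the C3-N4 distance, the N9-N2 distance, the charge on C3, the charge on N9, the charge on N2 and the charge on N4, all at the transition state. For the position along the path, the transition state is late in both members.

At the end of the step stand the separate products, and the reaction energy in electronic energy between the separate, relaxed molecules of the two sides at ωB97M-V/def2-TZVP//B3LYP-D3(BJ)/def2-SVP in the gas phase for the 1,3-dioxolan-2-yl member, 25.6 kcal/mol, is lower than that for the propanoyl member, 28.4 kcal/mol. Finally, the barrier in electronic energy above the reactant at its lowest located minimum at B3LYP-D3(BJ)/def2-SVP in the gas phase for the 1,3-dioxolan-2-yl member, 42.7 kcal/mol, is lower than that for the propanoyl member, 44.2 kcal/mol.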